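`O=[S:8]1(=O)[CH2:1][C:2](C(F)F)=[CH:6][C@@H:4]1c1ccccc1`

Let me look at the ring before anything else. S8 carries two oxygens and is bonded to C1 and C4. C1 is a methylene. C4 bears the phenyl group and one hydrogen. C2, next to C1, bears the difluoromethyl group. C6, next to C4, carries one hydrogen, and C2-C6 is the double bond of the ring. The ring as drawn has five atoms.

Here is the step I have to think through: `O=[S:8]1(=O)[CH2:1][C:2](C(F)F)=[CH:6][C@@H:4]1c1ccccc1>>O=[S:8]=O.FC(F)[C:2](=[CH2:1])/[CH:6]=[CH:4]/c1ccccc1`. The step drawn here, read from left to right, is a cheletropic loss of sulfur dioxide from a 3-sulfolene to a diene.

I count the changes on the drawing. Two bonds break: C1-S8 and C4-S8. C1-C2 rises to a double bond. C6-C4 rises to a double bond. C2-C6 drops to a single bond. That leaves `O=S=O` and the diene `C=C(/C=C/c1ccccc1)C(F)F`.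

Now my questions. How high is the saddle point of this step? How far does that number differ from level to level? I fix the ground rules next: the level is B3LYP-D3(BJ)/def2-SVP in the gas phase and the energies are given in electronic energy, unless something else is named; a barrier is counted from the reactant at its lowest located minimum. The saddle point and the minima on both sides are optimised at B3LYP-D3(BJ)/def2-SVP, and every other level here is a single point on those geometries.

I begin at the geometry's own level, with a barrier in electronic energy above the reactant at its lowest located minimum at B3LYP-D3(BJ)/def2-SVP in the gas phase that comes to 15.3 kcal/mol. I change the basis set and write down a barrier in electronic energy above the reactant at its lowest located minimum at B3LYP-D3(BJ)/def2-TZVP//B3LYP-D3(BJ)/def2-SVP in the gas phase that comes to 19.1 kcal/mol. On that basis set I change the functional and note a barrier in electronic energy above the reactant at its lowest located minimum at PBE0-D3(BJ)/def2-TZVP//B3LYP-D3(BJ)/def2-SVP in the gas phase that comes to 25.9 kcal/mol. I go back to the basis set I began with, take another functional, and get a barrier in electronic energy above the reactant at its lowest located minimum at ωB97X-D/def2-SVP//B3LYP-D3(BJ)/def2-SVP in the gas phase that comes to 24.4 kcal/mol.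

Now the two ends of the path. I take the levels in the same order. The geometry's own level gives a reaction energy in electronic energy between the separate, relaxed molecules of the two sides at B3LYP-D3(BJ)/def2-SVP in the gas phase that comes to 5.0 kcal/mol. Next I record a reaction energy in electronic energy between the separate, relaxed molecules of the two sides at B3LYP-D3(BJ)/def2-TZVP//B3LYP-D3(BJ)/def2-SVP in the gas phase that comes to 8.8 kcal/mol. Then comes a reaction energy in electronic energy between the separate, relaxed molecules of the two sides at PBE0-D3(BJ)/def2-TZVP//B3LYP-D3(BJ)/def2-SVP in the gas phase that comes to 20.6 kcal/mol. The remaining level gives a reaction energy in electronic energy between the separate, relaxed molecules of the two sides at ωB97X-D/def2-SVP//B3LYP-D3(BJ)/def2-SVP in the gas phase that comes to 9.8 kcal/mol.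

I go back to the barrier and measure each level against the geometry's own. I start with the change of basis set: set against B3LYP-D3(BJ)/def2-SVP, B3LYP-D3(BJ)/def2-TZVP//B3LYP-D3(BJ)/def2-SVP raises the barrier, counted from the reactant at its lowest located minimum, by 3.8 kcal/mol, both in electronic energy in the gas phase. I move on to the next functional: set against B3LYP-D3(BJ)/def2-SVP, PBE0-D3(BJ)/def2-TZVP//B3LYP-D3(BJ)/def2-SVP raises the barrier, counted from the reactant at its lowest located minimum, by 10.6 kcal/mol, both in electronic energy in the gas phase. I finish with the remaining level: set against B3LYP-D3(BJ)/def2-SVP, ωB97X-D/def2-SVP//B3LYP-D3(BJ)/def2-SVP raises the barrier, counted from the reactant at its lowest located minimum, by 9.1 kcal/mol, both in electronic energy in the gas phase.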